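Start with the drawing and the groups on it: `C[C:1]#[N+:10][CH-:5]/[C:7](C)=[C:3](/c1ccc(Cl)cc1)[CH3:8]>>C/[CH:1]=[N:10]/[CH:5]=[C:7](/C)[C:3](c1ccc(Cl)cc1)=[CH2:8]`. The step drawn here, read from left to right, is a [1,6] shift of hydrogen from a methyl group, cis to the dipole on the far carbon of the vinyl group, to the nitrile carbon of a C-vinyl nitrile ylide, giving a 2-azatriene. What sits at the reacting atoms? C1, the nitrile carbon, carries a methyl group and a triple bond to N10. C8 is itself a methyl carbon, and it stands on C3, which also bears a para-chlorophenyl group and a double bond to C7. Next along the chain, C7 carries a further methyl group and is joined to C5, a carbon with one hydrogen. Where are the formal charges? The ylide has the positive one on N10 and the negative one on C5, and the azatriene has none. Which atom travels? H8 passes from C8 to C1: the C8-H8 bond breaks, and the C1-H8 bond forms. Count the neighbours of C1: two in the ylide, three in the azatriene, where it holds its methyl group, H8 and a double bond to nitrogen. What happens to the chain between C5 and C8? C8 becomes a methylene end as C8-C3 rises to a double bond. C3-C7 drops to a single bond. C7-C5 rises to a double bond. That gives the azatriene its carbon-nitrogen double bond at one end and its two carbon-carbon double bonds along the chain. As its zero a barrier has the reactant at its lowest located minimum; no structure was relaxed in a solvent model: each such model acts on the gas-phase geometries as they are; all barriers rest on electronic energies from B3LYP-D3(BJ)/def2-SVP. For this step a barrier of 11.3 kcal/mol in the gas phase stands beside one of 12.2 kcal/mol in a conductor-like polarizable continuum model of acetonitrile; that makes a shift of +0.9 kcal/mol. Across the 166 steps counted in this class, the median of the shifts is +1.2 kcal/mol, and +0.8 kcal/mol to +1.5 kcal/mol is the span of eight in ten; this step, itself counted, lies within that span. When a further step of the class is taken up, its barrier in the gas phase plus 1.2 kcal/mol stands for the one in the conductor-like model of acetonitrile, the margin being 0.4 kcal/mol (so far does the span reach from its median); such a margin leaves the continuum model's own error aside. Taking this step as the case, 11.3 kcal/mol plus 1.2 kcal/mol is 12.5 kcal/mol; in the conductor-like model of acetonitrile the calculation finds 12.2 kcal/mol; the gap, 0.3 kcal/mol, lies inside the margin; had nothing been added, 0.9 kcal/mol would lie between the two.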